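`c1coc(/[CH:4]=[CH:6]/[CH2:7][O:3][C:9]#[N:8])c1>>c1coc([C@H:4]([N:8]=[C:9]=[O:3])[CH:6]=[CH2:7])c1` shows an allyl cyanate bearing a furyl group at the far end of the alkene, and the allyl isocyanate into which it rearranges. As drawn, N8-C4 forms and O3-C7 breaks; the alkene moves along the allyl chain, and the cyanate group becomes an isocyanate group. At the transition state the reacting atoms form a ring of six atoms.

In the order reactant end of the path, transition state, product end, the bonds that change have these Wiberg orders (IAO basis, at B3LYP-D3(BJ)/def2-SVP): N8-C4 0.00, 0.13, 0.95; O3-C7 0.83, 0.28, 0.00; C9-O3 1.19, 1.52, 1.88; C7-C6 1.06, 1.48, 1.97; N8-C9 2.75, 2.40, 1.98; C6-C4 1.78, 1.43, 0.99. O3-C7 is the bond from the cyanate oxygen to the methylene carbon, and N8-C4 joins the terminal nitrogen to the carbon next to the furan ring; in the calculation, at the transition state O3-C7, which breaks, has gone through 66% of its change in bond order, the most among the bonds that form or break, and N8-C4, which forms, through 13%, the least. O3-C7 makes up 70% of the stretching of the two forming and breaking bonds in the transition state's imaginary mode (207i cm-1): the largest share.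

The IAO charges on the labelled atoms, at B3LYP-D3(BJ)/def2-SVP, in e, again at the reactant end of the path, the transition state and the product end: N8 -0.32, -0.44, -0.32; C9 0.30, 0.34, 0.50; O3 -0.30, -0.40, -0.35; C7 -0.04, -0.12, -0.28; C6 -0.17, -0.17, -0.12; C4 -0.12, -0.03, 0.01. N8 is the nitrogen end of the cyanate group and O3 its oxygen end, with C9 between the two, and on the way to the transition state N8 and O3 have become more negative by 0.12 e and 0.10 e: the two largest such shifts among the labelled atoms. N8 is bonded to C9 alone in the cyanate and to both C9 and C4 in the isocyanate; of the three places it is at the transition state that N8 is most negative: by 0.12 e against the reactant end of the path, by 0.12 e against the product end. Reactant end of the path, transition state, product end: in that order, the sum of the Wiberg orders of the changing bonds that end at one atom: N8 (N8-C4 and N8-C9): 2.75, 2.53, 2.93, the transition state's the lowest of the three; O3 (O3-C7 and C9-O3): 2.02, 1.80, 1.88, the transition state's neither the lowest nor the highest of the three by as much as 0.10. Of every 100 labelled atoms, in the steps computed for this set as this one was, that have two or more changing bonds and are more negative at the transition state than at either end of the path, the sum of these bonds' orders is lowest at the transition state, by 0.10 or more against both ends, in 95, neither lowest nor highest by that much in 5, and highest in 0; N8 is one of the 95 with the lowest sum at the transition state. For the passage of the cyanate group from the methylene carbon to the furyl-bearing carbon the calculation gives a 17.7 kcal/mol barrier in electronic energy above the reactant at its lowest located minimum at ωB97M-V/def2-TZVP//B3LYP-D3(BJ)/def2-SVP in the gas phase.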